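The bonds to sort out in `C[C:7](C)=[O+:1][O-:5].CC(C)(CC#N)[SH:9]>>CC(C)(CC#N)[S:9][C:7](C)(C)[O:1][OH:5]` are these: C7-S9 forms, O5-H9 forms and S9-H9 breaks. C7-O1 drops to a single bond. In plain terms, H9 moves from S9 to the end oxygen O5, and S9 ties itself to C7, with O1 staying bonded to both C7 and O5.

Both reactions start from `C[C:7](C)=[O+:1][O-:5]`. What differs is the thiol: the cyanomethyl member uses `CC(C)([SH:9])CC#N`, the acetyl member uses `CC(=O)C(C)(C)[SH:9]`. In each thiol, S9 sits on a carbon with two methyl groups, and that same carbon carries the varied group. The cyanomethyl group reaches that carbon through a methylene, the acetyl group through its carbonyl carbon. That carbon neither gains nor loses a bond; S9 does both, and the change stands right next to it. Neither group touches C7, O1, O5 or H9 directly. The products keep the varied group where it was, with S9 now tied to C7 and an oxygen-oxygen chain ending in H9: `CC(C)(CC#N)SC(C)(C)OO` for cyanomethyl and `CC(=O)C(C)(C)SC(C)(C)OO` for acetyl.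

Before I pick between the two thiols, I want two answers. What does swapping one group for the other do to the barrier? And what does each transition state look like?

Unless something else is named, an energy here is an electronic energy at ωB97M-V/def2-TZVP on geometries from B3LYP-D3(BJ)/def2-SVP in the gas phase and a barrier is counted from the separated molecules. On the swap itself, going from the acetyl member to the cyanomethyl member raises the barrier in electronic energy above the separated molecules at ωB97M-V/def2-TZVP//B3LYP-D3(BJ)/def2-SVP in the gas phase by 1.4 kcal/mol, from -4.3 kcal/mol to -2.9 kcal/mol.

Now to the transition states, where bond orders are Wiberg bond orders in the IAO basis, at B3LYP-D3(BJ)/def2-SVP. The varied group sits beside S9. The bonds to ask about next are S9-H9 and C7-S9. How do those two stand against each other? S9-H9 and C7-S9 are about equally far along at the transition state of the acetyl member, and at the transition state of the cyanomethyl member, S9-H9 and C7-S9 are about equally far along.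

Then O5, the oxygen that takes H9. Where does O5-H9 stand against S9-H9? At the transition state of the acetyl member, O5-H9 and S9-H9 are about equally far along, and O5-H9 and S9-H9 are about equally far along at the transition state of the cyanomethyl member.

Side by side, the two members are about the same in the mean share of their change in bond order that the three forming and breaking bonds have made, the share of its change in bond order that C7-S9 has made, the share of its change in bond order that O5-H9 has made, the share of its change in bond order that S9-H9 has made and the synchronicity, all at the transition state. As for the place of the saddle point along the path, the transition state is early in both members.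

Where does the step end? In the calculation, the reaction energy in electronic energy between the separate, relaxed molecules of the two sides at ωB97M-V/def2-TZVP//B3LYP-D3(BJ)/def2-SVP in the gas phase for the acetyl member, -40.8 kcal/mol, is lower than that for the cyanomethyl member, -38.8 kcal/mol.

Last, the barrier once more: the barrier in electronic energy above the separated molecules at B3LYP-D3(BJ)/def2-SVP in the gas phase for the cyanomethyl member, -8.7 kcal/mol, is higher than that for the acetyl member, -10.6 kcal/mol.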